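In the ketene `C[C:9](=[O:6])[C:4](C1CCC1)=[C:3]=[O:10]`, the cumulated carbon C3 carries O10 and is joined to C4. C4 bears the cyclobutyl ring and is bonded to C9, and C9 holds the methyl group and the carbonyl oxygen O6. The alkyne `[CH:8]#[CH:5]` has one hydrogen on each of C5 and C8. The product as drawn is `C[c:9]1[o:6][cH:8][cH:5][c:3](=[O:10])[c:4]1C1CCC1`, which has a six-membered ring. That ring runs through O6, C9, C4, C3, C5 and C8, and O10 stays on C3 outside it. As drawn, from left to right, this step is a [4+2] cycloaddition of an alpha-oxoketene with an alkyne to a 4H-pyran-4-one. Two bonds form in the drawing, O6-C8 and C3-C5.

The forecaster reasoned that C3 should be strongly electrophilic and the natural point of first contact for the alkyne. The forecaster judged O6 a weak nucleophile toward an alkyne carbon, so O6-C8 should lag behind C3-C5. It expected O6-C8 to be essentially unformed at the saddle point and to tighten in a separate later phase of the descent. The path should therefore run in two stages through a single transition state. With one bond partly formed and the other barely begun, the transition state should sit at a central degree of overall progress. The forecaster reasoned that the barrier should be set by an unactivated alkyne meeting an unusually reactive ketene carbon.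

The calculation allows each of these points to be examined along the path. The level is B3LYP-D3(BJ)/def2-SVP in the gas phase and the energies are given in electronic energy, unless something else is named; a barrier is counted from the complex of the two partners. Throughout, by bond order is meant the Wiberg bond order in the IAO basis, by charge the IAO charge.

On the contacts O6-C8 and C3-C5, the calculation finds that at 2% of the stretch of the path in which the bonds change the electronic energy at B3LYP-D3(BJ)/def2-SVP in the gas phase is 14.6 kcal/mol above the complex of the two partners, with O6-C8 at 2.39 Å (bond order 0.05), C3-C5 at 2.45 Å (0.08). Where on this stretch does the saddle point stand? The transition state lies at 32% of the stretch of the path in which the bonds change. The blind forecast that the transition state would be central does not hold: judged by how far the bond changes have come at the transition state, 24% on average (under 40% early, over 60% late), the transition state is early; the per cent of the stretch says where it lies on the way, which is another measure.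

How high is that saddle point? The calculation arrives at a barrier of 27.7 kcal/mol in electronic energy above the complex of the two partners at ωB97M-V/def2-TZVP//B3LYP-D3(BJ)/def2-SVP in the gas phase. The profile of the path itself carries a barrier of 21.4 kcal/mol in electronic energy above the complex of the two partners at B3LYP-D3(BJ)/def2-SVP in the gas phase. The blind forecast of 27.0 kcal/mol for the barrier in electronic energy above the complex of the two partners at B3LYP-D3(BJ)/def2-SVP in the gas phase lies 5.6 kcal/mol over the calculated value.

Do C3-C5 and O6-C8 change together or one after the other? C3-C5 reaches half of its change at 45% of the stretch of the path in which the bonds change, and O6-C8 reaches half of its change at 56% of that stretch. Turning to the sequence, the blind forecast that C3-C5 would change before O6-C8 along the path has the numbers leaning for it: they put C3-C5 ahead, though not by enough on every measure for a firm call. The forecast that the path would run in two stages does not hold: the path runs in one stage.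

Returning to the pairs O6-C8 and C3-C5, the computed path shows that at 76% of the stretch of the path in which the bonds change the electronic energy at B3LYP-D3(BJ)/def2-SVP in the gas phase is 17.5 kcal/mol below the complex of the two partners, with O6-C8 at 1.72 Å (bond order 0.82), C3-C5 at 1.60 Å (0.92). At 76% of that stretch the path is not yet at its end: the energy there lies 44.4 kcal/mol above the minimum at the product end of the path. The calculation closes with a reaction energy in electronic energy between the minima at the two ends of the path at B3LYP-D3(BJ)/def2-SVP in the gas phase that comes to -61.9 kcal/mol.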